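`COC(=O)C[N:9]=[N+:8]=[N-:2].FC(F)(F)[C:7]#[N:3]`

For the bonds to make and break at N9, N2, N3 and C7, I start from the drawing: `COC(=O)C[N:9]=[N+:8]=[N-:2].FC(F)(F)[C:7]#[N:3]>>COC(=O)C[n:9]1[n:8][n:2][n:3][c:7]1C(F)(F)F`. As drawn, from left to right, this step is a 1,3-dipolar cycloaddition of an organic azide to a cyano group. On the left stands methyl azidoacetate, a methyl ester whose methylene group carries the azide chain. The three nitrogens of that chain are N9, N8 and N2: N9 is bonded to the methylene carbon, N8 is the middle atom with a formal plus charge, and N2 is the end atom with a formal minus charge. The partner is trifluoroacetonitrile, with C7 and N3 as the cyano group and a trifluoromethyl group on C7. On the right stands one molecule, a tetrazole, which has a five-membered ring of four nitrogens and one carbon. The ring runs N9, N8, N2, N3, C7 and back to N9, with no formal charge drawn on it. Two new bonds close it: N9-C7 joins the substituted azide nitrogen to the cyano carbon, and N2-N3 joins the end azide nitrogen to the cyano nitrogen. No atom leaves. Gone from the drawing are the double bond N9-N8 and the triple bond C7-N3, though each pair of atoms stays bonded in the ring. N9 and C7 are ring neighbours, with the methylene group on N9 and the trifluoromethyl group on C7; N8, N2 and N3 bear no substituent.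

A reaction energy is the difference between the separate, relaxed molecules of the two sides; electronic energies in the gas phase are used throughout; the geometries come from B3LYP-D3(BJ)/def2-SVP and stay the same at both levels. The reaction energy of this step is -36.5 kcal/mol at M06-2X/def2-TZVP, -39.5 kcal/mol at ωB97M-V/def2-TZVP, a shift of -3.0 kcal/mol. Over 31 counted steps of this class, the median shift is -3.2 kcal/mol, with eight of ten between -4.2 kcal/mol and -2.4 kcal/mol; this step, one of those counted, lies inside that span. For a further step of this class, take 3.2 kcal/mol off its reaction energy at M06-2X/def2-TZVP to estimate the one at ωB97M-V/def2-TZVP, give or take 1.0 kcal/mol (how far that span reaches from its median); the margin is on the shift between the two levels alone, not on how accurate either level is. This step by the rule: -36.5 kcal/mol less 3.2 kcal/mol comes to -39.7 kcal/mol; the calculation at ωB97M-V/def2-TZVP has -39.5 kcal/mol; the two values lie 0.2 kcal/mol apart, inside the margin; taken over unchanged, the value at M06-2X/def2-TZVP would lie 3.0 kcal/mol from the one at ωB97M-V/def2-TZVP.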